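Look at what sits at the reacting atoms in `CC1=[N:4][CH2:1][CH2:9]NC1>>CC(CN[CH3:9])=[N+:4]=[CH-:1]`: C1 is a methylene carbon bonded to N4 and to C9, and C9 is a methylene carbon with the second ring nitrogen on its other side. In this step, as in every member of its class, a carbon-hydrogen bond forms, a carbon-carbon bond breaks, a carbon-hydrogen bond breaks and a carbon-nitrogen single bond becomes a double bond; the members are steps that start from one molecule, all from two public data sets and recomputed here. In the steps of one class the same bonds change and the same ones share an atom; the members have at most 10 non-hydrogen atoms. What is the reactant? It is a six-membered ring with two nitrogens. N4 is an imine nitrogen, double-bonded to the ring carbon that bears the methyl group, and the second nitrogen is a secondary amine, joined to C9 and to the ring methylene next to the methyl-bearing carbon. Which bonds change? Hydrogen H1 is bonded to C1 in the reactant and to C9 in the product: C1-H1 breaks and C9-H1 forms. In the same step C9-C1 breaks, and C1-N4 rises to a double bond. At the saddle point, C1, C9 and H1 form a three-membered ring, with N4 outside it. And what is new in the product? The ring is gone, and an open chain stands in its place. C9 is now a methyl group on the amine nitrogen, C1 bears one hydrogen and a formal negative charge, and N4 bears a formal positive charge between two double bonds. One level throughout, B3LYP-D3(BJ)/def2-SVP, gas phase, geometries and harmonic frequencies included; in this class one molecule passes through the saddle point; each barrier is taken from the minimum at the reactant end of the path. Vibrations keep half a quantum each even at absolute zero: the zero-point energy; its change on the way to the saddle point goes into the barrier. In electronic energy the barrier is 76.0 kcal/mol, with zero-point energy 70.4 kcal/mol: this step's correction comes to -5.6 kcal/mol. 89 of this class's steps give a median correction of -5.0 kcal/mol; their middle four fifths span -5.6 kcal/mol to -4.2 kcal/mol; the step told here lies at the lower end of that range. To estimate a further step of this class, take 5.0 kcal/mol off its electronic barrier and expect to be within 0.8 kcal/mol, as for at least four in five counted steps. On this step the rule predicts 71.0 kcal/mol, the calculation finds 70.4 kcal/mol, 0.6 kcal/mol away, inside the margin. This step's electronic barrier is better taken from ωB97M-V/def2-TZVP, which on the same geometries gives 86.5 kcal/mol.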